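Two new bonds have to be made in `C[C:6](=[O:8])/[CH:2]=[CH:7]/C(F)(F)F.CC(C)O[CH:5]=[CH2:4]>>CC(C)O[C@H:5]1[O:8][C:6](C)=[CH:2][C@H:7](C(F)(F)F)[CH2:4]1`: C7-C4 and O8-C5. Nothing is broken outright. C6-O8 drops to a single bond, C7-C2 drops to a single bond, C4-C5 drops to a single bond, and C2-C6 rises to a double bond. On the left, C6 carries a methyl group and O8, and C7 carries the trifluoromethyl group. In the other molecule C5 carries the isopropoxy group and C4 is the methylene end. On the right, O8, C5, C4, C7, C2 and C6 stand in one six-membered ring, and the isopropoxy group stays on C5, next to O8.

The step drawn here, read from left to right, is a hetero-Diels-Alder reaction of a heterodiene with an alkene.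

What shape does the path pass through between the two sides? At the saddle point the reacting atoms form a ring of six atoms, and the shape is exo. The saddle point and the minima on both sides were optimised at B3LYP-D3(BJ)/def2-SVP, and every other level named here is a single point on those geometries.

How high is the barrier, and how much energy does the step give up? Here the level is B3LYP-D3(BJ)/def2-SVP in the gas phase, energies are told in electronic energy and a barrier is measured from the separated molecules, save where something else is named. The calculation gives a barrier of 7.0 kcal/mol at B3LYP-D3(BJ)/def2-SVP in the gas phase, in electronic energy, above the separated molecules. For the two sides of the step it has a reaction energy of -40.0 kcal/mol at B3LYP-D3(BJ)/def2-SVP in the gas phase, in electronic energy, between the separate, relaxed molecules of the two sides.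

How large are these two numbers on the same geometries at other levels, and what is the shift in the barrier each time? The name closest to the reference comes next.

What does B3LYP/6-31G(d) make of the step? On those geometries the step shows a barrier of 14.4 kcal/mol at B3LYP/6-31G(d)//B3LYP-D3(BJ)/def2-SVP in the gas phase, in electronic energy, above the separated molecules. Between the two sides it yields a reaction energy of -31.4 kcal/mol at B3LYP/6-31G(d)//B3LYP-D3(BJ)/def2-SVP in the gas phase, in electronic energy, between the separate, relaxed molecules of the two sides. With B3LYP-D3(BJ)/def2-SVP as the reference, B3LYP/6-31G(d)//B3LYP-D3(BJ)/def2-SVP gives a barrier, counted from the separated molecules, that is 7.4 kcal/mol higher, in electronic energy in the gas phase.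

A different name and a different basis set stand in M06-2X/def2-TZVP. What does it give for the same saddle point? Here the step comes out with a barrier of 14.8 kcal/mol at M06-2X/def2-TZVP//B3LYP-D3(BJ)/def2-SVP in the gas phase, in electronic energy, above the separated molecules. The two sides are separated by a reaction energy of -39.8 kcal/mol at M06-2X/def2-TZVP//B3LYP-D3(BJ)/def2-SVP in the gas phase, in electronic energy, between the separate, relaxed molecules of the two sides. With B3LYP-D3(BJ)/def2-SVP as the reference, M06-2X/def2-TZVP//B3LYP-D3(BJ)/def2-SVP gives a barrier, counted from the separated molecules, that is 7.8 kcal/mol higher, in electronic energy in the gas phase.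

The same basis set stands in the remaining name, ωB97M-V/def2-TZVP. What is its answer to both questions? On the same geometries the step has a barrier of 15.0 kcal/mol at ωB97M-V/def2-TZVP//B3LYP-D3(BJ)/def2-SVP in the gas phase, in electronic energy, above the separated molecules. For the two sides it has a reaction energy of -39.6 kcal/mol at ωB97M-V/def2-TZVP//B3LYP-D3(BJ)/def2-SVP in the gas phase, in electronic energy, between the separate, relaxed molecules of the two sides. With B3LYP-D3(BJ)/def2-SVP as the reference, ωB97M-V/def2-TZVP//B3LYP-D3(BJ)/def2-SVP gives a barrier, counted from the separated molecules, that is 8.0 kcal/mol higher, in electronic energy in the gas phase.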